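The ring in which the bonds change is the ring of six reacting atoms at the saddle point of this step: `O=S(=O)(c1ccccc1)/[CH:2]=[CH:3]/[CH:8]=[CH2:1].FC(F)[CH:4]=[O:5]>>O=S(=O)(c1ccccc1)[C@H:2]1[CH:3]=[CH:8][CH2:1][O:5][C@H:4]1C(F)F`. Going round it, the atoms are C2, C3, C8, C1, O5 and C4.

What do the drawn structures say about the bonds? C2 carries the phenylsulfonyl group and C1 is the methylene end of the chain, while C4 carries the difluoromethyl group and is double-bonded to O5. Across the reaction, C2-C4 forms and C1-O5 forms. C3-C8 rises to a double bond. C2-C3 and C8-C1 each drop to a single bond, and C4-O5 drops to a single bond too. The step drawn here, read from left to right, is a hetero-Diels-Alder reaction of a diene with a heterodienophile.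

Where do the structures come from? The saddle point and the minima on both sides were optimised at B3LYP-D3(BJ)/def2-SVP, and the shape of this saddle point is endo, with the difluoromethyl group as the reference group. Every other level here is a single-point energy on those same structures.

How high is the barrier, then, and what does each level give for it? Unless the sentence names something else, read every energy as electronic energy at B3LYP-D3(BJ)/def2-SVP in the gas phase and every barrier as measured from the separated molecules. The geometry's own level places the saddle point at an 11.0 kcal/mol barrier in electronic energy above the separated molecules at B3LYP-D3(BJ)/def2-SVP in the gas phase. Another functional and basis set yield a 14.8 kcal/mol barrier in electronic energy above the separated molecules at M06-2X/6-31G(d)//B3LYP-D3(BJ)/def2-SVP in the gas phase. The two remaining levels share one functional and differ in basis set. The first of them yields a 15.4 kcal/mol barrier in electronic energy above the separated molecules at ωB97X-D/def2-SVP//B3LYP-D3(BJ)/def2-SVP in the gas phase. The second yields a 19.5 kcal/mol barrier in electronic energy above the separated molecules at ωB97X-D/6-311+G(d,p)//B3LYP-D3(BJ)/def2-SVP in the gas phase.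

What separates the two sides of the step? The calculation starts from a reaction energy of -37.4 kcal/mol in electronic energy between the separate, relaxed molecules of the two sides at B3LYP-D3(BJ)/def2-SVP in the gas phase. Next comes a reaction energy of -41.8 kcal/mol in electronic energy between the separate, relaxed molecules of the two sides at M06-2X/6-31G(d)//B3LYP-D3(BJ)/def2-SVP in the gas phase. The last two levels give a reaction energy of -41.7 kcal/mol in electronic energy between the separate, relaxed molecules of the two sides at ωB97X-D/def2-SVP//B3LYP-D3(BJ)/def2-SVP in the gas phase and a reaction energy of -34.5 kcal/mol in electronic energy between the separate, relaxed molecules of the two sides at ωB97X-D/6-311+G(d,p)//B3LYP-D3(BJ)/def2-SVP in the gas phase.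

How large is each shift of the barrier against the geometry's own level? Taking the levels in the same order, going from B3LYP-D3(BJ)/def2-SVP to M06-2X/6-31G(d)//B3LYP-D3(BJ)/def2-SVP, in electronic energy in the gas phase, raises the barrier, counted from the separated molecules, by 3.8 kcal/mol. For the shared functional with its basis set of the first kind, going from B3LYP-D3(BJ)/def2-SVP to ωB97X-D/def2-SVP//B3LYP-D3(BJ)/def2-SVP, in electronic energy in the gas phase, raises the barrier, counted from the separated molecules, by 4.4 kcal/mol. With its other basis set, going from B3LYP-D3(BJ)/def2-SVP to ωB97X-D/6-311+G(d,p)//B3LYP-D3(BJ)/def2-SVP, in electronic energy in the gas phase, raises the barrier, counted from the separated molecules, by 8.5 kcal/mol.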